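Student: If someone quotes me a barrier for this rearrangement, how high is it, and at which level?

Tutor: Start with the ring of atoms in which the bonds change. Follow the chain in `N#CC[C:1]([CH2:5][O:6][CH:3]=[CH2:7])=[CH2:9]`: C9, C1, C5, O6, C3, C7. These six atoms lie in a row, with C9 and C7 as the two open methylene ends. At the saddle point the reacting atoms form a ring of six atoms, and its shape is a chair.

Now read the bonds off the drawn structures. C7-C9 forms, and that closes the gap between the two ends. O6-C5 breaks. Around them the double bonds change places. C3-O6 rises to a double bond, which gives the aldehyde group of `N#CC[C:1](=[CH2:5])[CH2:9][CH2:7][CH:3]=[O:6]`. C5-C1 rises to a double bond. C7-C3 drops to a single bond, and C1-C9 drops to a single bond. The cyanomethyl group on C1 stays as it is drawn on both sides and takes no part in the ring.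

The saddle point and the minima on both sides were optimised at B3LYP-D3(BJ)/def2-SVP; every other level is a single point on those structures. Before any energy, one convention: what follows is electronic energy at B3LYP-D3(BJ)/def2-SVP in the gas phase wherever nothing else is named, with each barrier counted from the reactant at its lowest located minimum.

How high is the climb at the level of the geometries themselves? The chair saddle point stands for a barrier of 28.4 kcal/mol in electronic energy above the reactant at its lowest located minimum at B3LYP-D3(BJ)/def2-SVP in the gas phase. What is released once the aldehyde has formed? The computed answer is a reaction energy in electronic energy between the separate, relaxed molecules of the two sides at B3LYP-D3(BJ)/def2-SVP in the gas phase that comes to -16.9 kcal/mol.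

What does the other basis set give with the name of the method kept? The single points yield a barrier of 27.0 kcal/mol in electronic energy above the reactant at its lowest located minimum at B3LYP-D3(BJ)/def2-TZVP//B3LYP-D3(BJ)/def2-SVP in the gas phase. Against the starting level, in electronic energy in the gas phase, the change from B3LYP-D3(BJ)/def2-SVP to B3LYP-D3(BJ)/def2-TZVP//B3LYP-D3(BJ)/def2-SVP lowers the barrier, counted from the reactant at its lowest located minimum, by 1.4 kcal/mol. For the two sides there is a reaction energy in electronic energy between the separate, relaxed molecules of the two sides at B3LYP-D3(BJ)/def2-TZVP//B3LYP-D3(BJ)/def2-SVP in the gas phase that comes to -16.1 kcal/mol.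

And the last level on the same structures? Here the calculation finds a barrier of 34.0 kcal/mol in electronic energy above the reactant at its lowest located minimum at M06-2X/def2-TZVP//B3LYP-D3(BJ)/def2-SVP in the gas phase. With it comes a reaction energy in electronic energy between the separate, relaxed molecules of the two sides at M06-2X/def2-TZVP//B3LYP-D3(BJ)/def2-SVP in the gas phase that comes to -14.4 kcal/mol. As for the shift, in electronic energy in the gas phase, the change from B3LYP-D3(BJ)/def2-SVP to M06-2X/def2-TZVP//B3LYP-D3(BJ)/def2-SVP raises the barrier, counted from the reactant at its lowest located minimum, by 5.6 kcal/mol.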